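A: Start with the reactant as drawn, `C/[CH:6]=[C:3](\O)[CH:1](C)[CH:5]=[CH2:7]`. C3 carries the hydroxyl group and is doubly bonded to C6, which bears a methyl group and H6. C1 is next to C3; it holds a methyl group of its own and the vinyl unit made of C5 and the methylene end C7.

B: And the products?

A: `C[C:6]#[C:3]O` and `C/[CH:1]=[CH:5]\[CH3:7]`. One molecule splits into two. H6-C6 breaks, C7-H6 forms, and C1-C3 breaks.

B: What happens to the bonds in between?

A: C3-C6 rises to a triple bond in the hydroxy alkyne. C5-C1 rises to a double bond, and C7-C5 drops to a single bond in the butene.

B: Count the atoms involved.

A: C1, C3, C6, H6, C7 and C5. At the saddle point these reacting atoms form a ring of six.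

B: Then the questions. How high is the barrier, and how much does the number move when the same structures are evaluated at other levels?

A: The convention comes before any energy: the level is B3LYP-D3(BJ)/def2-SVP in the gas phase and the energies are given in electronic energy, unless something else is named; a barrier is counted from the minimum at the reactant end of the path.

B: And at the level of the geometry itself?

A: There the calculation gives a barrier of 75.1 kcal/mol in electronic energy above the minimum at the reactant end of the path at B3LYP-D3(BJ)/def2-SVP in the gas phase. Across the step it gives a reaction energy of 36.9 kcal/mol in electronic energy between the minima at the two ends of the path at B3LYP-D3(BJ)/def2-SVP in the gas phase.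

B: Take the same functional with the dispersion term left off.

A: For that the calculation gives a barrier of 76.0 kcal/mol in electronic energy above the minimum at the reactant end of the path at B3LYP/def2-SVP//B3LYP-D3(BJ)/def2-SVP in the gas phase. As for the shift, going from B3LYP-D3(BJ)/def2-SVP to B3LYP/def2-SVP//B3LYP-D3(BJ)/def2-SVP, in electronic energy in the gas phase, moves the barrier, counted from the minimum at the reactant end of the path, by 0.9 kcal/mol, which counts as about the same.

B: Now the next functional, with the other basis set.

A: The calculation gives a barrier of 79.5 kcal/mol in electronic energy above the minimum at the reactant end of the path at M06-2X/def2-TZVP//B3LYP-D3(BJ)/def2-SVP in the gas phase, and beside it a reaction energy of 35.9 kcal/mol in electronic energy between the minima at the two ends of the path at M06-2X/def2-TZVP//B3LYP-D3(BJ)/def2-SVP in the gas phase. Against the starting value, going from B3LYP-D3(BJ)/def2-SVP to M06-2X/def2-TZVP//B3LYP-D3(BJ)/def2-SVP, in electronic energy in the gas phase, raises the barrier, counted from the minimum at the reactant end of the path, by 4.3 kcal/mol.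

B: One functional remains. What does it give for barrier and reaction energy?

A: The calculation gives a barrier of 81.7 kcal/mol in electronic energy above the minimum at the reactant end of the path at ωB97M-V/def2-TZVP//B3LYP-D3(BJ)/def2-SVP in the gas phase, with a reaction energy of 38.4 kcal/mol in electronic energy between the minima at the two ends of the path at ωB97M-V/def2-TZVP//B3LYP-D3(BJ)/def2-SVP in the gas phase.

B: And its shift?

A: By the calculation, going from B3LYP-D3(BJ)/def2-SVP to ωB97M-V/def2-TZVP//B3LYP-D3(BJ)/def2-SVP, in electronic energy in the gas phase, raises the barrier, counted from the minimum at the reactant end of the path, by 6.6 kcal/mol.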